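Boron carries two methoxy groups here, and the carbon bound to it is a methylene that stands next to a carbonyl group; look at both sides as drawn: `CO[B:7](OC)[CH2:6][C:8](CC#N)=[O:2]>>CO[B:7](OC)[O:2][C:8](CC#N)=[CH2:6]`. As drawn, from left to right, this step is a 1,3-shift of boron from carbon to oxygen in an alpha-boryl ketone.

Let us go through the reactant atom by atom. What does B7 hold? It holds three atoms: the oxygens of its two methoxy groups and the methylene carbon C6. What does C6 hold? It holds B7, two hydrogens and the carbonyl carbon C8. And C8? It is double-bonded to O2 and joined by single bonds to C6 and to a cyanomethyl group, a second methylene that ends in the cyano group. O2 is the carbonyl oxygen, bound to C8 alone. You can count two atoms, C6 and C8, on the chain between B7 and O2. Both molecules are neutral as drawn, and they are isomers.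

Which bonds have to change to reach the product? The bond B7-O2 forms, and B7-C6 breaks. C6-C8 rises to a double bond, and C8-O2 drops to a single bond. What is new in the product? B7 now bears three oxygens, O2 links B7 to C8, and C6 is a terminal methylene double-bonded to C8. Does any hydrogen move? None does: C6 has the same two hydrogens on both sides. The cyanomethyl group stays on C8, and the two methoxy groups stay on B7.

Gas phase, electronic energies, barriers from the reactant at its lowest located minimum; the geometries come from B3LYP-D3(BJ)/def2-SVP. 31.5 kcal/mol at B3LYP-D3(BJ)/def2-SVP, 28.9 kcal/mol at ωB97M-V/def2-TZVP: this step's barrier moves by -2.6 kcal/mol between the two. The class's own record, 59 steps computed alike: a median move of -1.8 kcal/mol, eight of ten from -2.7 kcal/mol to -0.8 kcal/mol: this step lies inside that span. A next step of this class computed alike: its barrier at B3LYP-D3(BJ)/def2-SVP plus the class's median, give or take 1.0 kcal/mol, is what to expect at ωB97M-V/def2-TZVP: it held in eight of ten or more of these steps. On this step itself 31.5 kcal/mol with the median added gives 29.7 kcal/mol, 0.8 kcal/mol from the 28.9 kcal/mol at ωB97M-V/def2-TZVP: within that allowance; with nothing added the two barriers lie 2.6 kcal/mol apart; this step is itself among the 59 steps counted.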